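`C[c:8]1[n:3][n:5](-c2cccc([N+](=O)[O-])c2)[c:9](=O)[o:4]1`

Straight off the drawing: a methyl group sits on C8, a phenyl ring carrying a nitro group meta to its point of attachment sits on N5, and C9 carries an exocyclic carbonyl oxygen. The labelled reaction: `C[c:8]1[n:3][n:5](-c2cccc([N+](=O)[O-])c2)[c:9](=O)[o:4]1>>C[C:8]#[N+:3][N-:5]c1cccc([N+](=O)[O-])c1.O=[C:9]=[O:4]`. The step drawn here, read from left to right, is a loss of carbon dioxide from a 1,3,4-oxadiazol-2(3H)-one to a nitrile imine.

The ring of the reactant has five members; going round it gives C8, N3, N5, C9, O4 and back to C8. It holds two adjacent nitrogens, N3 and N5, and a ring oxygen, O4, which links the two ring carbons. C8 is double-bonded to N3 in the ring. N5 has three neighbours: N3, C9 and a carbon of the nitrophenyl group. C9 also has three neighbours: N5, O4 and the carbonyl oxygen. No bond of the methyl group or of the nitrophenyl group changes in this step, and N3-N5 stays in place as well.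

Two bonds break: C8-O4 and N5-C9. They are not adjacent in the ring, so losing both splits it into a three-atom piece, C8, N3 and N5, and a two-atom piece, C9 and O4. In the same step C8-N3 rises to a triple bond and C9-O4 rises to a double bond. In the new open chain, C8 bears the methyl group and the triple bond to N3, N3 has a formal positive charge, and N5 has a formal negative charge and bears the nitrophenyl group. C9 now bears two double bonds, one to O4 and one to the former carbonyl oxygen, as carbon dioxide.

Counted from the reactant at its lowest located minimum: electronic energies, gas phase, geometries from B3LYP-D3(BJ)/def2-SVP throughout. The barrier of this step: 53.0 kcal/mol at B3LYP-D3(BJ)/def2-SVP; 58.5 kcal/mol at ωB97M-V/def2-TZVP; the move, +5.5 kcal/mol. The 83 steps of its class computed alike show +5.6 kcal/mol in the median for that change, eight of ten between +5.0 kcal/mol and +6.7 kcal/mol: this step lies inside that span. The barrier at B3LYP-D3(BJ)/def2-SVP with the class's median added came within 1.1 kcal/mol of the barrier at ωB97M-V/def2-TZVP in eight of ten or more of these steps: allow for as much on a next step of the class. This step's own sum, 58.6 kcal/mol, misses its barrier at ωB97M-V/def2-TZVP by 0.1 kcal/mol: within the allowance; with nothing added the two barriers lie 5.5 kcal/mol apart; this step is one of the 83 steps counted.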